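Student: In `C=COCC#Cc1ccc(O)cc1`, which bonds change on the way to `C=C=C(CC=O)c1ccc(O)cc1`, and how high is the hill between them?

Start with what the drawing tells you. The labelled reactant is `Oc1ccc([C:4]#[C:6][CH2:8][O:2][CH:1]=[CH2:7])cc1`. C4 is one end of the triple bond and carries the para-hydroxyphenyl ring. C6 is the other alkyne carbon, and it is joined to the methylene carbon C8. C8 is bonded to the ether oxygen O2, and O2 carries a vinyl group made of C1 and the terminal methylene C7. Now compare the labelled product `Oc1ccc([C:4]([CH2:7][CH:1]=[O:2])=[C:6]=[CH2:8])cc1`. C7-C4 forms. O2-C8 breaks. C1-O2 rises to a double bond, which gives the aldehyde. C8-C6 rises to a double bond. C7-C1 drops to a single bond. C4-C6 drops to a double bond as the alkyne becomes an allene, still with the aryl ring on C4. The six reacting atoms close a ring of six at the transition state.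

What would one expect from the structures alone? A forecaster who saw nothing else pictured a pericyclic shift through a single transition state with no intermediate, so the path should run in one stage. The forecaster reasoned that the oxygen would stabilise the charge left as the ether bond stretches, so the breaking of O2-C8 was expected to run ahead of the making of C7-C4. For the height, the forecaster assumed a usual value for an aliphatic ether rearrangement, thought the stiff alkyne would push it up slightly, and thought the aryl group would pull it down slightly. The forecaster judged that the bond reorganisation needed would keep the transition state roughly in the middle of the path.

Now walk along the path. Two conventions are needed for that: the level is B3LYP-D3(BJ)/def2-SVP in the gas phase and the energies are given in electronic energy, unless something else is named; a barrier is counted from the minimum at the reactant end of the path. Also, the bond orders are of Wiberg's kind, in the IAO basis and the charges are IAO charges.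

Watch the two ends of the six-atom chain, C7 facing C4, and the ether link from O2 to C8. On the way up, at 27% of the stretch of the path in which the bonds change the electronic energy at B3LYP-D3(BJ)/def2-SVP in the gas phase is 25.9 kcal/mol above the minimum at the reactant end of the path, with C7-C4 at 2.39 Å (bond order 0.17), O2-C8 at 1.75 Å (0.62).

The next thing to ask is where the top lies. In the calculation the transition state lies at 38% of the stretch of the path in which the bonds change. On that location, the blind forecast that the transition state would be central holds: judged by how far the bond changes have come, the transition state is central. The top of the path corresponds to a 28.1 kcal/mol barrier in electronic energy above the minimum at the reactant end of the path at B3LYP-D3(BJ)/def2-SVP in the gas phase. A single-point energy on the same geometry yields a 33.1 kcal/mol barrier in electronic energy above the minimum at the reactant end of the path at ωB97M-V/def2-TZVP//B3LYP-D3(BJ)/def2-SVP in the gas phase. As for the height, the blind forecast of 29.0 kcal/mol for the barrier in electronic energy above the minimum at the reactant end of the path at B3LYP-D3(BJ)/def2-SVP in the gas phase was 0.9 kcal/mol too high, which counts as a hit.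

How do the two sigma bonds compare at the top? There O2-C8 is further along than C7-C4 at the transition state. Over the whole path, O2-C8 is half changed at 37% of the stretch of the path in which the bonds change, and C7-C4 is half changed at 53% of that stretch. Now the sequence. The blind forecast that O2-C8 would change before C7-C4 along the path has the numbers leaning in its favour: they put O2-C8 ahead, though not by enough on every measure for a firm call.

Look next at the product end, where the aldehyde and the allene are drawn and C7 is attached to the aryl-bearing carbon. Close to the end, at 97% of the stretch of the path in which the bonds change the electronic energy at B3LYP-D3(BJ)/def2-SVP in the gas phase is 1.9 kcal/mol below the minimum at the reactant end of the path, with C7-C4 at 1.59 Å (bond order 0.91), O2-C8 at 2.43 Å (0.03).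

That leaves the number of stages. The blind forecast that the path would run in one stage holds: along the path the bonds change in one stage.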